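How high is the barrier for the step in front of you, and what does its transition state look like?

The forecaster thought on sight that the two carbon ends of the ylide should be unequal. Let us put the drawing in front of us: `C=C/[CH:7]=[N+:5](\C)[CH2-:1].CC[C:3]#[C:2]C>>C=C[C@@H:7]1[N:5](C)[CH2:1][C:2](C)=[C:3]1CC`. The step drawn here, read from left to right, is a 1,3-dipolar cycloaddition of an azomethine ylide to an alkyne. To keep the two molecules apart by name, partner A is `C=C/[CH:7]=[N+:5](/[CH2-:1])C`, which bears C1, N5 and C7, and partner B is `C[C:2]#[C:3]CC`, which bears C2 and C3.

Read the labels slowly with me. In partner A the chain runs from C1, a methylene end with a formal negative charge, to N5, which has a formal positive charge and carries a methyl group, and on to C7, which carries the vinyl group. In partner B the triple bond joins C2, which carries a methyl group, to C3, which carries an ethyl group. Two bonds form: C1-C2 and C7-C3. They close a ring of five atoms, made of C1, N5, C7, C3 and C2. C7-N5 drops to a single bond. The link between C2 and C3 stays in the ring as a double bond, and the formal charges on N5 and C1 are gone in the product.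

The forecaster reasoned that C1 should carry the carbanionic character and lie open to attack. It reasoned that the vinyl group on C7 would pull charge away from that carbon and make it the weaker nucleophile. From that difference the forecaster expected C1-C2 to stay shorter than C7-C3 at the transition state. The forecaster judged the alkyne a middling partner for the ylide, with nothing on it to activate the triple bond. The electronic barrier alone should be modest. The forecaster reasoned that two molecules locked into one ring-forming arrangement would pay in translational and rotational entropy, and that this cost would be added to the free energy barrier. Ring closure should release a good deal of energy. The forecaster concluded that the transition state should be early, with both forming bonds still long. With those thoughts it guessed a value for the barrier and a length for each forming bond.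

Now let us see what the calculation does with these structures, one quantity at a time. Take the frontier orbitals of the separate molecules to begin with. Partner A has the HOMO of partner A at -4.2 eV at B3LYP-D3(BJ)/def2-SVP and the LUMO of partner A at -0.9 eV at B3LYP-D3(BJ)/def2-SVP. Partner B has the HOMO of partner B at -6.7 eV at B3LYP-D3(BJ)/def2-SVP and the LUMO of partner B at 1.2 eV at B3LYP-D3(BJ)/def2-SVP. Pairing each filled orbital with the empty one across the way, the gap from the HOMO of partner A to the LUMO of partner B at B3LYP-D3(BJ)/def2-SVP, 5.4 eV, is smaller than the gap from the HOMO of partner B to the LUMO of partner A at B3LYP-D3(BJ)/def2-SVP, 5.9 eV.

With the orbitals in hand we can turn to energies. Unless something else is named, an energy here is a free energy (low modes after Grimme, 1 M) at ωB97M-V/def2-TZVP on geometries from B3LYP-D3(BJ)/def2-SVP in the gas phase and a barrier is counted from the separated molecules. Across the whole step, from the two molecules on the left of the drawing to the ring on the right, the calculation arrives at a reaction energy that comes to -64.6 kcal/mol between the separate, relaxed molecules of the two sides, in free energy (low modes after Grimme, 1 M) at ωB97M-V/def2-TZVP//B3LYP-D3(BJ)/def2-SVP in the gas phase. On the way there the molecules must pass the saddle point, and here we reach the first part of your question. The step has to cross a 16.3 kcal/mol barrier above the separated molecules, in free energy (low modes after Grimme, 1 M) at ωB97M-V/def2-TZVP//B3LYP-D3(BJ)/def2-SVP in the gas phase. The blind forecast of 26.0 kcal/mol for the barrier in free energy (low modes after Grimme, 1 M) above the separated molecules at ωB97M-V/def2-TZVP//B3LYP-D3(BJ)/def2-SVP in the gas phase came out 9.7 kcal/mol too high.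

The second part of your question concerns the look of the transition state, so let us walk through its geometry. The path has a single stage. Take the bond at the methylene end: the optimised structure has C1-C2 at 2.34 Å at the transition state. The forecast of 2.25 Å for C1-C2 came out 0.09 Å too short, which counts as a hit. Turn now to the carbon that bears the vinyl group: the saddle point has C7-C3 at 2.56 Å. The forecast of 2.45 Å for C7-C3 came out 0.11 Å too short, which counts as a hit. To judge those distances, place them beside the bonds of the finished ring, where the calculation has C7-C3 at 1.53 Å at the product end of the path and C1-C2 at 1.51 Å.

We need one more measure for the last question: the charges are IAO charges and the bond orders are of Wiberg's kind, in the IAO basis, at B3LYP-D3(BJ)/def2-SVP. The two forming bonds stand at C7-C3 with a bond order of 0.18 at the transition state and C1-C2 with a bond order of 0.25. Among bonds already present in the two molecules, the saddle point has C7-N5 with a bond order of 1.27, C3-C2 with a bond order of 2.53 and N5-C1 with a bond order of 1.32. Between the partners, partner A has given up 0.10 e of charge at the transition state, and partner B has taken up 0.10 e of charge at the transition state. Expressed as a share of the whole change, C7-C3 has made 18% of its change in bond order at the transition state, and C1-C2 has made 25% of its change in bond order. The two forming bonds have made 21% of their change in bond order on average. That brings us to the position of the saddle point on the path. The blind forecast that the transition state would be early holds: the saddle point is early.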